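I begin with the drawn reaction: `c1(C2C[CH2:4][N:9](N=2)C(=S)N)ccc(Cl)cc1Cl.O=C1[N:8]([O:7])C(c2c1cccc2)=O>>S=C(N)[N:9]1[CH:4]CC(c2ccc(cc2Cl)Cl)=N1.c1cc2C([N:8]([OH:7])C(=O)c2cc1)=O`. I read the substrate around C4. C4 is a ring carbon that carries H4 and one more hydrogen. C4 is bonded to N9 and to a ring methylene carbon. N9 carries the thiocarbonyl group with its amino group, and N9 is also bonded to the second ring nitrogen. That nitrogen is double-bonded to the ring carbon bearing the dichlorophenyl group. The substrate's ring has five atoms: two nitrogens and three carbons. Now the other partner, the phthalimide oxyl. O7 is the radical oxygen and sits on N8. N8 stands between two carbonyl groups.

The drawing shows a hydrogen atom transfer to the phthalimide N-oxyl radical.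

I commit to the bond list. H4-O7 forms. C4-H4 breaks. In the product, C4 carries one hydrogen and the unpaired electron, and O7 carries the former H4. That leaves me three questions. Where does H4 stand between C4 and O7 in the transition structure? Do the neighbouring bonds N9-C4 and N8-O7 change length? How high does the barrier lie?

I take H4 now. On the substrate side I have a C4-H4 separation of 1.09 Å at the path's reactant end. The calculation places H4 between the two heavy atoms, with 1.27 Å for H4-O7 and 1.28 Å for C4-H4 at the saddle point. On the oxygen side I note an H4-O7 distance of 0.98 Å in the path's last minimum.

Now the ring bond beside the reacting carbon. I find N9-C4 of length 1.46 Å at the reactant end of the path, then N9-C4 measuring 1.40 Å at the saddle point, then N9-C4 measuring 1.37 Å at the path's end.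

I turn to the other partner. Here I find N8-O7 measuring 1.25 Å in the path's first minimum, then N8-O7 measuring 1.33 Å at the transition state, then N8-O7 measuring 1.36 Å in the path's last minimum.

The geometry is done, and the energy comes next. For what comes now, barriers are counted from the complex of both partners, as gas-phase free energy (low modes treated after Grimme, 298 K, 1 atm). Both energies and geometries come from a neural network potential named OrbMol v2. The potential was built to copy ωB97M-V/def2-TZVPD. A small network trained on related steps at the potential's target DFT level corrected each electronic energy. This step carries a barrier of 19.4 kcal/mol. I close the step with a 4.4 kcal/mol reaction energy from one end of the path to the other, with the products still together as one complex. The start is one located arrangement of the partners, in one conformer, which need not be the lowest. Not drawn is a hydrogen bond at the end, from the former H4 to a sulfur. The thermal terms were taken from the uncorrected potential.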